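`C1[C@@H:2]2[CH2:9]O[CH2:6][C@H:3]12`

H6-H9 forms. C6-H6, C9-H9 and C3-C2 break. That is my list of bonds for `C1[C@@H:2]2[CH2:9]O[CH2:6][C@H:3]12>>C1[CH:2]=[CH:9]O[CH:6]=[CH:3]1.[H][H]`. One bond made, three broken. C3-C6 rises to a double bond. C9-C2 rises to a double bond.

Now I read the reactant, `[CH2:6]1O[CH2:9][C@H:2]2C[C@@H:3]12`, atom by atom. It has two rings. One is a ring of three carbons: C2, C3 and an unlabelled methylene carbon. The other is a ring of five atoms: C2, C9, the oxygen, C6 and C3. The two rings share C3-C2. C9 and C6 both stand next to the oxygen, and each carries two hydrogens. H9 is on C9. H6 is on C6. I commit to that reading.

Then the products. `[CH:3]1=[CH:6]O[CH:9]=[CH:2]C1` has one ring of six atoms: the methylene carbon, C2, C9, the oxygen, C6 and C3. The shared bond is gone, so the two old rings have become this single ring. Each carbon next to the oxygen has one hydrogen left. The other product is the hydrogen molecule, `[H][H]`, made from H9 and H6. The reacting atoms H9, H6, C6, C3, C2 and C9 form a ring of six atoms at the transition state.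

So one step has to do all of this. What do I need to settle? Where on the path does the transition state lie? How high is it? Do the bonds to hydrogen and the shared ring bond change together, or one after the other?

I fix my terms now: what follows is electronic energy at B3LYP-D3(BJ)/def2-SVP in the gas phase wherever nothing else is named, with each barrier counted from the minimum at the reactant end of the path. Also, bond orders are Wiberg bond orders in the IAO basis.

I start on the climb and look at all four listed bonds, the pair of bonds to hydrogen on the carbons beside the oxygen, the new bond between the two hydrogens, and the shared ring bond. Here, at 26% of the stretch of the path in which the bonds change the electronic energy at B3LYP-D3(BJ)/def2-SVP in the gas phase is 77.9 kcal/mol above the minimum at the reactant end of the path, with H6-H9 at 0.89 Å (bond order 0.67), C6-H6 at 1.78 Å (0.27), C3-C2 at 1.59 Å (0.86), C9-H9 at 1.79 Å (0.27).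

Where is the saddle point? The transition state lies at 28% of the stretch of the path in which the bonds change, and judged by how far the bond changes have come, the transition state is central. How high does it stand? The calculation gives a barrier of 78.0 kcal/mol in electronic energy above the minimum at the reactant end of the path at B3LYP-D3(BJ)/def2-SVP in the gas phase. Beside it stands a barrier of 83.9 kcal/mol in electronic energy above the minimum at the reactant end of the path at ωB97M-V/def2-TZVP//B3LYP-D3(BJ)/def2-SVP in the gas phase.

Next, the sequence. I take the three bonds that involve the two hydrogens. Along the path C6-H6 and H6-H9 change together. Along the path C9-H9 and H6-H9 change together. Now I set the shared ring bond against them. Along the path C3-C2 lags behind H6-H9. How many stages does the path have? The path runs in one stage.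

I stay with the shared ring bond, the one whose loss joins the two rings into one. C3-C2 is half changed at 77% of the stretch of the path in which the bonds change. I read the same four bonds once more, with my eye on that ring bond. Then, at 97% of the stretch of the path in which the bonds change the electronic energy at B3LYP-D3(BJ)/def2-SVP in the gas phase is 50.3 kcal/mol above the minimum at the reactant end of the path, with H6-H9 at 0.76 Å (bond order 0.98), C6-H6 at 2.60 Å (0.01), C3-C2 at 2.07 Å (0.21), C9-H9 at 2.60 Å (0.01).

The point at 97% of that stretch is not the path's end: its energy stands 31.5 kcal/mol above the minimum at the product end of the path. Last comes a reaction energy in electronic energy between the minima at the two ends of the path at B3LYP-D3(BJ)/def2-SVP in the gas phase that comes to 18.8 kcal/mol.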